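`C/[N+:3]([O-:2])=[CH:4]/c1ccccc1F.[CH:9]#[CH:6]`

Right, let us stand at the board and take it slowly. Two new bonds have to be made, C4-C9 and O2-C6, in the reaction we have drawn: `C/[N+:3]([O-:2])=[CH:4]/c1ccccc1F.[CH:9]#[CH:6]>>C[N:3]1[O:2][CH:6]=[CH:9][C@@H:4]1c1ccccc1F`. No atom on the left loses a neighbour on the way to the right.

Let us read the left side with care. In `C/[N+:3]([O-:2])=[CH:4]/c1ccccc1F` the nitrogen N3 carries a methyl group and a formal positive charge, and it is joined to the oxygen O2, which bears a formal negative charge. N3 is double-bonded to C4, and C4 carries one hydrogen and a phenyl ring whose fluorine stands next to the point of attachment. The other reactant, `[CH:9]#[CH:6]`, is an alkyne: two carbons, C9 and C6, joined by a triple bond, each with one hydrogen.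

Now the right side. The product `C[N:3]1[O:2][CH:6]=[CH:9][C@@H:4]1c1ccccc1F` is drawn with a five-membered ring. Going round that ring we pass N3, O2, C6, C9 and C4, and C6 and C9 each keep their hydrogen. Neither N3 nor O2 carries a formal charge there. C4-N3 drops to a single bond. C9-C6 is drawn triple on the left and double on the right.

The step drawn here, read from left to right, is a 1,3-dipolar cycloaddition of a nitrone to an alkyne.

We want numbers for two distances, C4 to C9 and O2 to C6, and for the energy along the way, and we settle our conventions at the board. For the energies, what follows is electronic energy at B3LYP-D3(BJ)/def2-SVP in the gas phase, with each barrier counted from the complex of the two partners, wherever nothing else is named. The bond orders are of Wiberg's kind, in the IAO basis.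

Let us put our eyes on the pairs C4, C9 and O2, C6. Once 3% of the stretch of the path in which the bonds change lies behind, the electronic energy at B3LYP-D3(BJ)/def2-SVP in the gas phase has come to 9.1 kcal/mol above the complex of the two partners; C4-C9 measures 2.62 Å (bond order 0.06), O2-C6 measures 2.44 Å (0.08).

Where does the transition state lie? The transition state lies at 40% of the stretch of the path in which the bonds change.

How high is it? The saddle point carries a barrier of 18.5 kcal/mol in electronic energy above the complex of the two partners at B3LYP-D3(BJ)/def2-SVP in the gas phase. Beside it stands a barrier of 20.5 kcal/mol in electronic energy above the complex of the two partners at ωB97M-V/def2-TZVP//B3LYP-D3(BJ)/def2-SVP in the gas phase.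

Is this transition state early or late? Early or late is judged here by the bond orders: on average the two forming bonds have come 33% of their way at the transition state (early under 40%, late over 60%), which makes it early; the place on the way, in per cent of the stretch, is a second measure. The path has a single stage.

Now we return to C4-C9 and O2-C6. Once 99% of the stretch of the path in which the bonds change lies behind, the electronic energy at B3LYP-D3(BJ)/def2-SVP in the gas phase has come to 30.4 kcal/mol below the complex of the two partners; C4-C9 measures 1.59 Å (bond order 0.94), O2-C6 measures 1.44 Å (1.00). From the point at 99% of that stretch the energy has 7.5 kcal/mol yet to fall to the minimum at the product end of the path. The calculation finds a -37.9 kcal/mol reaction energy in electronic energy between the minima at the two ends of the path at B3LYP-D3(BJ)/def2-SVP in the gas phase.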